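The step `[CH2:8]=[N+:9]=[N-:3].COC(=O)[C:2]1=[CH:5]C(=O)C=CC1=O>>COC(=O)[C@@:2]12C(=O)C=CC(=O)[C@@H:5]1[CH2:8][N:9]=[N:3]2` has two new bonds to make, C8-C5 and N3-C2. The step drawn here, read from left to right, is a 1,3-dipolar cycloaddition of a diazo compound to an alkene. The diazo compound is diazomethane, `[CH2:8]=[N+:9]=[N-:3]`, a chain of three heavy atoms: the methylene carbon C8 is bound to the central nitrogen N9, which carries the formal positive charge, and N9 is bound to the terminal nitrogen N3, which carries the formal negative charge. The alkene is `COC(=O)[C:2]1=[CH:5]C(=O)C=CC1=O`, a benzoquinone with its two ketone groups opposite each other across a six-membered ring. The reacting double bond is the ring bond C2-C5. C2 bears the methyl ester group and is bound to one ketone carbon of the ring; C5 bears a hydrogen and is bound to the other ketone carbon. The second ring alkene, between two unlabelled carbons, is drawn unchanged on both sides of the arrow, as are the ester group and both ketone groups. C8 joins C5 and N3 joins C2, so each end of the diazo chain is bound to one alkene carbon. C8-N9 drops to a single bond, and C5-C2 drops to a single bond. N9-N3 is drawn double on both sides. The product holds a new five-membered ring of C2, C5, C8, N9 and N3, fused to the six-membered ring at C2-C5, and carries no formal charge. C2 now bears no hydrogen and has N3 as its fourth neighbour. On geometries from B3LYP-D3(BJ)/def2-SVP throughout: electronic energies in the gas phase, with barriers from the complex of the two partners. A complex of the two molecules lies 8.4 kcal/mol below them at B3LYP-D3(BJ)/def2-SVP, and the saddle point 0.9 kcal/mol below them: counted from the separated molecules the barrier would be negative, so the barriers here count from the complex. The depth of the complex is no sharp number here: in a double-zeta basis close partners borrow each other's basis functions, and that lowers both the complex and the transition state by a few kcal/mol against the separated molecules. At B3LYP-D3(BJ)/def2-SVP this step's barrier is 7.5 kcal/mol, at ωB97M-V/def2-TZVP 8.1 kcal/mol: a move by +0.6 kcal/mol. Its class, 674 steps computed alike, has a median of +2.0 kcal/mol for that change, with eight of ten from +1.0 kcal/mol to +3.0 kcal/mol: this step lies under the lower end of that span. The barrier at B3LYP-D3(BJ)/def2-SVP with the class's median added came within 1.0 kcal/mol of the barrier at ωB97M-V/def2-TZVP in eight of ten or more of these steps: allow for as much on a next step of the class. For this step the sum is 9.5 kcal/mol and the barrier at ωB97M-V/def2-TZVP 8.1 kcal/mol: 1.4 kcal/mol apart, outside the allowance; without the median added the miss is 0.6 kcal/mol; this step is one of the 674 steps counted.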